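`C[SiH:3](C)[CH2:2]/[CH:7]=[CH:9]/Cl>>C[SiH:3](C)[C@H:9](Cl)[CH:7]=[CH2:2]`

`CC(C)C/[CH:9]=[CH:7]/[CH2:2][SiH:3](C)C>>CC(C)C[C@H:9]([CH:7]=[CH2:2])[SiH:3](C)C`

Taken from left to right as drawn, each of the two reactions is a 1,3-silyl shift of an allylsilane.

The single change between the two structures is the group on C9: a chlorine atom in the chloro member, an isobutyl group, attached through its methylene carbon, in the isobutyl member. On the left-hand side of each reaction stands an open chain with a dimethylsilyl group, silicon Si3, on the methylene carbon C2. C2 is bonded to C7, and a double bond joins C7 to C9, which carries the changed group and one hydrogen. On the right-hand side stands an isomer of that molecule: Si3 is bonded to C9, and C7 and C2 form a vinyl group on C9, with C2 as its terminal carbon. In both members, Si3-C9 forms and Si3-C2 breaks. C7-C9 drops to a single bond, and C2-C7 rises to a double bond. On the left-hand side the changed group stands on C9, one end of the new bond, with C7 between it and C2. On the right-hand side it stands on C9 as well, directly beside the silyl group, and C9 carries four different substituents.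

What is compared throughout is the electronic reaction energy in the gas phase; at neither level is a structure relaxed again: reactants and products stand as optimised at B3LYP-D3(BJ)/def2-SVP; for both members the reaction energy is taken between the reactant and the product, each at its lowest located minimum, right-hand side less left-hand side; two reaction energies within 1.0 kcal/mol of each other are too close to call; otherwise the more negative one is named as the lower. At M06-2X/def2-TZVP the chloro member shows a reaction energy of 1.8 kcal/mol, the isobutyl member one of 2.6 kcal/mol; the two differ by 0.8 kcal/mol: too close to call. At ωB97M-V/def2-TZVP, 1.4 kcal/mol is computed as the reaction energy of the chloro member, 2.6 kcal/mol as that of the isobutyl member; the chloro member's reaction energy is the lower of the two, by 1.2 kcal/mol. Subtracting the chloro member's reaction energy from the isobutyl member's gives the energy of a formal exchange: the isobutyl member's reaction forwards, the chloro member's backwards. Between M06-2X/def2-TZVP and ωB97M-V/def2-TZVP the shifts in reaction energy are -0.4 kcal/mol for the chloro member, 0.0 kcal/mol for the isobutyl member; the difference was +0.8 kcal/mol and becomes +1.2 kcal/mol: a change of 0.4 kcal/mol. The count for this class covers 257 pairs built from 198 reactions: a reaction energy shifts by 0.5 kcal/mol in the median, a difference by 0.2 kcal/mol (sizes only); eight in ten differences change by 0.6 kcal/mol at most; ranking is possible at M06-2X/def2-TZVP for 129 pairs: at ωB97M-V/def2-TZVP the ranking comes out the same in 103, opposite in none, too close to call in 26; this pair was itself counted for the class. Looking ahead to the next pair of this class, no correction is applied: the difference at M06-2X/def2-TZVP is taken over at ωB97M-V/def2-TZVP, and eight times out of ten that misses by 0.6 kcal/mol or less; in 103 of the 129 ranked pairs the lower member stays the same; one reaction energy alone shifts by 0.5 kcal/mol in the median, at least double the 0.2 kcal/mol of a difference; the counts compare one setting with the other and give no verdict on either level. The rule, applied to this pair, misses by 0.4 kcal/mol, within the 0.6 kcal/mol allowed; the call is too close at M06-2X/def2-TZVP; at ωB97M-V/def2-TZVP the lower reaction energy belongs to the chloro member.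

How often such an estimate holds was counted on some computed cases of the class; for further cases it may hold less often.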